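`CO[c:3]1[cH:6][cH:2]c(=O)o[cH:5]1.CO[C:8]#[C:7]C>>CO[C:3]1=[CH:6][C@@H:2]2C(=O)O[C@H:5]1[C:8](OC)=[C:7]2C`

`CO[c:3]1[cH:6][cH:2]c(=O)o[cH:5]1.CS[C:8]#[C:7]C>>CO[C:3]1=[CH:6][C@H:2]2C(=O)O[C@@H:5]1[C:8](SC)=[C:7]2C`

The pair shown is made of two reactions of a single class: from left to right as drawn, a Diels-Alder reaction of a 2-pyrone with an alkyne each time.

The group on C8 of the alkyne is the one change: methoxy in the methoxy member, methylthio in the methylthio member, with oxygen or sulfur as the atom attached to C8. On the left-hand side of each reaction stand two molecules, the pyrone, with ring carbons C2, C6, C3 and C5, and the alkyne, with carbons C7 and C8. On the right-hand side stands one bridged molecule. It has two bonds that the left-hand side lacks, C2-C7 and C5-C8, and no link between two atoms is gone. Within the pyrone ring, C2-C6 and C3-C5 each drop to a single bond, and C6-C3 rises to a double bond. The triple bond C7-C8 is a double bond on the right-hand side. The changed group sits directly on an atom whose bonds change, on both sides: at the left on the alkyne carbon C8, and at the right on C8 again, now bonded to C5 and double-bonded to C7.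

One definition serves both members: right-hand side less left-hand side, taken between the separate, relaxed molecules of the two sides; structures are not part of the comparison: reactants and products are those optimised at B3LYP-D3(BJ)/def2-SVP for both levels; gas phase and electronic energy are common to the four reaction energies; a difference of 1.0 kcal/mol or less is too close to call; above that, the lower reaction energy is the more negative or less positive one.

The methoxy member's reaction energy at B3LYP/def2-SVP amounts to -37.9 kcal/mol, the methylthio member's to -32.5 kcal/mol: the methoxy member is lower in reaction energy by 5.4 kcal/mol.

At B3LYP-D3(BJ)/def2-SVP, -47.1 kcal/mol is computed as the reaction energy of the methoxy member, -43.1 kcal/mol as that of the methylthio member; the methoxy member's reaction energy is the lower of the two, by 4.0 kcal/mol.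

Run the methylthio member's reaction forwards and the methoxy member's backwards, on paper: the energy of that exchange is the methylthio member's reaction energy less the methoxy member's.

Putting B3LYP-D3(BJ)/def2-SVP in place of B3LYP/def2-SVP shifts the methoxy member's reaction energy by -9.2 kcal/mol and the methylthio member's by -10.6 kcal/mol; the difference between the two changes by 1.4 kcal/mol, from +5.4 kcal/mol to +4.0 kcal/mol.

Within the class (533 counted pairs from 315 reactions), this change of level shifts a reaction energy by 8.9 kcal/mol and the difference within a pair by 1.1 kcal/mol, median sizes; in eight pairs out of ten the difference changes by at most 2.3 kcal/mol; a lower member is named at B3LYP/def2-SVP in 419 pairs; at B3LYP-D3(BJ)/def2-SVP that member stays lower in 364, gives way in 4, and the call is too close in 51; this pair was itself counted.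

If a further pair from the class is to be judged, carry the difference at B3LYP/def2-SVP over unchanged; eight times out of ten the difference at B3LYP-D3(BJ)/def2-SVP lies within 2.3 kcal/mol of that; the ranking is kept in 364 of 419 ranked pairs; for a single reaction energy the median shift is 8.9 kcal/mol, two times the difference's 1.1 kcal/mol or more; agreement between the two settings is counted; the accuracy of either level is a separate matter.

Carried over unchanged, this pair's difference would be off by 1.4 kcal/mol, within the 2.3 kcal/mol allowed; the methoxy member stays the lower member, at B3LYP/def2-SVP and at B3LYP-D3(BJ)/def2-SVP.

How often such an estimate holds was counted on some computed cases of the class; for further cases it may hold less often.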